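How do the bonds change when this alcohol passes two hydrogens to this imine, and how high is the barrier?

Let us read the groups off the reaction as drawn, `FC(F)(F)c1cccc([CH2:7][OH:4])c1.C/[CH:9]=[N:2]/C>>FC(F)(F)c1cccc([CH:7]=[O:4])c1.C[CH2:9][NH:2]C`. As drawn, from left to right, this step is an uncatalysed transfer of two hydrogens from an alcohol to an imine.

The alcohol `[OH:4][CH2:7]c1cccc(C(F)(F)F)c1` has its reacting carbon, C7, in a methylene unit: C7 bears H7, a second hydrogen, the oxygen O4 and a carbon of a benzene ring. O4 carries H4. The benzene ring has six carbons, and the trifluoromethyl group stands meta to the carbon that holds C7, so one ring carbon separates the two substituted positions. The imine `C/[CH:9]=[N:2]/C` has a double bond between C9 and N2. C9 bears a methyl group and one hydrogen; N2 bears a methyl group and no hydrogen.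

Two bonds break and two form, all of them bonds to hydrogen. H7-C7 breaks and H7-C9 forms, so H7 passes from carbon to carbon. O4-H4 breaks and H4-N2 forms, so H4 passes from oxygen to nitrogen. In the same step, C7-O4 rises to a double bond and C9-N2 drops to a single bond. The bonds of the ring, of the trifluoromethyl group and of the two methyl groups on the imine stay as drawn on both sides.

The alcohol has become the aldehyde `[O:4]=[CH:7]c1cccc(C(F)(F)F)c1`, in which C7 bears a doubly bonded O4 and one hydrogen. The imine has become the amine `C[CH2:9][NH:2]C`, in which C9 bears two hydrogens and N2 bears the former H4.

Both barriers are electronic energies in the gas phase, counted from the separated molecules, on geometries from B3LYP-D3(BJ)/def2-SVP.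

26.4 kcal/mol at M06-2X/def2-TZVP, 26.3 kcal/mol at ωB97M-V/def2-TZVP: this step's barrier moves by -0.1 kcal/mol between the two.

Over 50 steps of the class, computed alike, that change has a median of -0.2 kcal/mol; its middle eight tenths run from -0.7 kcal/mol to +0.2 kcal/mol: this step lies inside that span.

Between M06-2X/def2-TZVP and ωB97M-V/def2-TZVP the class's median move is small, -0.2 kcal/mol: on a next step of this class computed alike it is the allowance that counts: 0.5 kcal/mol around the barrier at M06-2X/def2-TZVP with the median added, as in eight of ten or more of these steps.

On this step itself 26.4 kcal/mol with the median added gives 26.2 kcal/mol, 0.1 kcal/mol from the 26.3 kcal/mol at ωB97M-V/def2-TZVP: within that allowance; without the median added the miss is 0.1 kcal/mol; this step is itself among the 50 steps counted.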